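Bonds to track in `C[C@H:7]1[C:4](=[O:3])[CH2:8][CH:1]=[C:6]1C(F)(F)F>>C/[CH:7]=[C:6](/C(F)(F)F)[CH:1]=[CH2:8].[C-:4]#[O+:3]`: C7-C4 and C8-C4 break, and no new bond forms between separate atoms.

The step drawn here, read from left to right, is a cheletropic loss of carbon monoxide from a cyclic ketone to a diene.

Note on the ketone: it is a five-membered ring of carbons only. C4 is the carbonyl carbon, double-bonded to O3, and its two ring neighbours are C7 and C8. C8 is a methylene, bonded on to C1, which has one hydrogen and a double bond to C6. C6 carries the trifluoromethyl group and closes the ring through C7, a stereocentre with a methyl group and one hydrogen. Both breaking bonds run from C4, which leaves with O3 as carbon monoxide, drawn with a formal minus charge on C4 and a formal plus charge on O3. C4-O3 is a double bond in the ketone and a triple bond in carbon monoxide. The remaining four ring carbons make up the open-chain diene. C7-C6 rises to a double bond, C1-C8 rises to a double bond, and C6-C1 drops to a single bond. C8 is the methylene end of the diene, and C7 is no longer a stereocentre. As drawn, the methyl and trifluoromethyl groups are trans across C7-C6.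

Barriers are heights above the reactant at its lowest located minimum; every barrier here is an electronic energy at B3LYP-D3(BJ)/def2-SVP; no structure was relaxed in a solvent model: each such model acts on the gas-phase geometries as they are.

This step has a barrier of 58.0 kcal/mol in a conductor-like polarizable continuum model of acetonitrile and one of 59.5 kcal/mol in the SMD (solvation model based on density) continuum model of acetonitrile; that makes a shift of +1.5 kcal/mol.

In the class as counted, 453 steps, the same change of model shifts the barrier by +1.3 kcal/mol in the median, and by +1.0 kcal/mol to +2.1 kcal/mol in eight of ten; this step is one of the counted; it lies within that span.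

Turning to a further step of this class, the barrier in the conductor-like model of acetonitrile plus 1.3 kcal/mol serves as the estimate of the one in the SMD model of acetonitrile; the margin on that is 0.8 kcal/mol (so far does the span reach from its median); the margin is on the shift alone, not on how true either model is; more than half of the median shift is margin here (0.8 kcal/mol of 1.3 kcal/mol): the direction carries to a further step, the size much less so.

Worked through for this step, 58.0 kcal/mol plus 1.3 kcal/mol equals 59.3 kcal/mol; in the SMD model of acetonitrile the calculation finds 59.5 kcal/mol, and that leaves 0.2 kcal/mol, inside the margin; the barrier in the conductor-like model of acetonitrile, left as it is, lies 1.5 kcal/mol from the value computed in the SMD model of acetonitrile.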